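Between `[CH:4]#[N+:8][NH-:6]` and `COC(=O)c1ccc([C:9]#[CH:5])cc1` two bonds have to be made: C4 and N6, the two ends of the three-atom chain, each have to bond to one of the two carbons of the triple bond, C5 and C9. The drawn reaction marks no bond as breaking. In the chain, N8 stands between C4 and N6 and carries the formal positive charge, N6 carries the formal negative charge, and C4 is joined to N8 by a triple bond. In the other molecule, C5 carries a hydrogen, while C9 carries the benzene ring with the ester group. C9 is the substituted carbon in the names of the two paths.

There are two ways to pair these four atoms. The substituted carbon at nitrogen path, `[CH:4]#[N+:8][NH-:6].COC(=O)c1ccc([C:9]#[CH:5])cc1>>COC(=O)c1ccc(-[c:9]2[nH:6][n:8][cH:4][cH:5]2)cc1`, forms C4-C5 and N6-C9, and its product `COC(=O)c1ccc(-[c:9]2[cH:5][cH:4][n:8][nH:6]2)cc1` has C9 bonded to N6. The substituted carbon at carbon path, `[CH:4]#[N+:8][NH-:6].COC(=O)c1ccc([C:9]#[CH:5])cc1>>COC(=O)c1ccc(-[c:9]2[cH:4][n:8][nH:6][cH:5]2)cc1`, forms C4-C9 and N6-C5, and its product `COC(=O)c1ccc(-[c:9]2[cH:4][n:8][nH:6][cH:5]2)cc1` has C9 bonded to C4. In both products the atoms C4, N8, N6, C5 and C9 stand in a ring of five atoms, N8 remains bonded to C4 and to N6, and N6 keeps its hydrogen.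

The structures leave several matters open. How long are the new bonds at each transition state, and how far has each come there? On the substituted carbon at carbon path, which of the two new bonds has come further? How high is each barrier, and does the gap between the two allow a winner to be named? What do the two reaction energies come to?

Beyond the two new bonds, other bonds change as well. To read those changes, note that the bond orders are of Wiberg's kind, in the IAO basis, at B3LYP-D3(BJ)/def2-SVP. In the calculation, the order of N8-N6, of C4-N8 and of the old triple bond C5-C9 goes down from one end of each path to the other.

Each transition state holds the reacting atoms in a ring of five atoms. Take the pairing of C9 with N6. The optimised structure has 2.29 Å for C4-C5 and 2.52 Å for N6-C9 at the transition state of the substituted carbon at nitrogen path. As for progress, C4-C5 has made 18% of its change in bond order, and N6-C9 has made 12% of its change in bond order.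

The pairing of C9 with C4 comes next. Its optimised structure has 2.36 Å for C4-C9 and 2.34 Å for N6-C5 at the transition state of the substituted carbon at carbon path. Here C4-C9 has made 17% of its change in bond order, and N6-C5 has made 17% of its change in bond order.

Both paths start from the same two molecules, and their energies can now be set side by side. Here the level is ωB97M-V/def2-TZVP//B3LYP-D3(BJ)/def2-SVP in the gas phase, energies are told in electronic energy and a barrier is measured from the separated molecules, save where something else is named. For the two paths, the barrier in electronic energy above the separated molecules at ωB97M-V/def2-TZVP//B3LYP-D3(BJ)/def2-SVP in the gas phase on the substituted carbon at nitrogen path, 8.4 kcal/mol, and that on the substituted carbon at carbon path, 9.3 kcal/mol, are about the same. The barrier in electronic energy above the separated molecules at ωB97M-V/def2-TZVP//B3LYP-D3(BJ)/def2-SVP in the gas phase of the substituted carbon at carbon path and that of the substituted carbon at nitrogen path lie 0.9 kcal/mol apart, which counts as about the same. On the verdict, the substituted carbon at nitrogen path and the substituted carbon at carbon path lie too close to name a winner.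

What remains is the character of each saddle point. On the pairing of C9 with C4, C4-C9 and N6-C5 are about equally far along at the transition state of the substituted carbon at carbon path. And where do the saddle points stand along their paths? The transition state is early in both paths.

Now the reaction energies. The reaction energy in electronic energy between the separate, relaxed molecules of the two sides at ωB97M-V/def2-TZVP//B3LYP-D3(BJ)/def2-SVP in the gas phase on the substituted carbon at nitrogen path, -111.6 kcal/mol, and that on the substituted carbon at carbon path, -111.0 kcal/mol, are about the same.

One further pair of barriers comes from the method behind the geometries. The barrier in electronic energy above the separated molecules at B3LYP-D3(BJ)/def2-SVP in the gas phase on the substituted carbon at nitrogen path, 5.0 kcal/mol, is lower than that on the substituted carbon at carbon path, 6.7 kcal/mol.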